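For the step `COC(=O)[C@:8]12[C@@](C)(OC)C[C@H:9]([CH:6]=[N:2]1)[N:3]=[N:4]2>>COC(=O)[C:8]1=[N:2][CH:6]=[CH:9]C[C@]1(C)OC.[N:3]#[N:4]`, where on the path between its two ends does the saddle point lie, and where does the step stand among others of its class?

C8-N4 and N3-C9 are the two bonds that have to be broken, and no new connection between two atoms has to be made. As drawn, from left to right, this step is a retro-Diels-Alder loss of dinitrogen from the bicyclic adduct of an azine and an alkene.

The reactant, `COC(=O)[C@:8]12[C@@](C)(OC)C[C@H:9]([CH:6]=[N:2]1)[N:3]=[N:4]2`, is bicyclic, with C8 and C9 as its bridgeheads. Three bridges of two atoms each join them. One runs from C8 through N2 and C6 to C9, with a double bond between N2 and C6. One runs from C8 through N4 and N3 to C9, with a double bond between N4 and N3. The third is a saturated bridge of two unlabelled carbons: the carbon on C8 bears a methyl group and a methoxy group, and the carbon on C9 is a methylene. Any two of the bridges close a six-membered ring with the bridgeheads.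

C8 carries no hydrogen: its four neighbours are N2, N4, the carbonyl carbon of the methyl ester group and the ring carbon with the methyl and methoxy groups. C9 has a hydrogen, and its other neighbours are C6, N3 and the methylene carbon. C6 bears a hydrogen as well. The three nitrogens N2, N3 and N4 carry ring bonds alone. The two bonds that break therefore differ in what is drawn at their carbon ends: C8 carries the ester group and stands next to the carbon with the methyl and methoxy groups, while C9 carries a hydrogen and stands next to the methylene.

When C8-N4 and N3-C9 break, the bridge of N3 and N4 leaves as dinitrogen, `[N:3]#[N:4]`, and N4-N3 rises to a triple bond. The other two bridges stay behind as the six-membered ring of `COC(=O)[C:8]1=[N:2][CH:6]=[CH:9]C[C@]1(C)OC`, which holds C8, N2, C6, C9, the methylene carbon and the carbon with the methyl and methoxy groups. In that ring C8-N2 rises to a double bond, C6-N2 drops to a single bond and C9-C6 rises to a double bond. The ester group stays on C8, and the hydrogen stays on C9.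

Energies are electronic, at B3LYP-D3(BJ)/def2-SVP in the gas phase, counted from the minimum at the reactant end of the path; how far a bond has come means the share made of its change in Wiberg bond order between the path's two ends. This step's barrier is 5.2 kcal/mol and its reaction energy -37.7 kcal/mol. At the saddle point C8-N4 measures 1.82 Å (bond order 0.57) and N3-C9 measures 1.79 Å (bond order 0.60). There the two breaking bonds have come 36% of their way on the mean; in its class, 376 steps computed alike, the median is 39% and eight of ten lie between 36% and 42%: this step lies at the lower edge of that span, within a point of its end. Of these steps the half with a reaction energy of -35.3 kcal/mol or under has its saddle points at a median of 38%, the other half at 39%: within a point of each other: in this class the two halves do not part; this step is of the more downhill half. Its class beside two others computed alike, in the order of their median reaction energies; each gives that median and the median of how far the bonds have come at the saddle points: this step's own class, 376 steps: -35.3 kcal/mol, 39%; 37 steps of the kind a [2+2] cycloaddition of two ketenes to a cyclobutane-1,3-dione: -27.5 kcal/mol, 39%; 155 steps of the kind a 1,3-borotropic shift of an allylboron compound: +4.5 kcal/mol, 54%. In this step's class the bonds have come within 3 points of the class's median in eight of ten or more of the steps: so much to allow for on a next step of the class.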